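How far apart do two kinds of calculation put the barrier of this step between isocyanic acid and formamide, and what do I allow for on a next step of its kind?

Begin with what sits on and next to the reacting atoms in the step as drawn: `N=[C:2]=[O:8].O=[CH:3][NH2:1]>>[H]/N=[C:2](/[O:8][CH:3]=O)[NH2:1]`. The steps of its class are taken from two public data sets and computed anew: those in which the same pattern of bonds between the same elements forms, breaks and changes in order.

Take isocyanic acid, `N=[C:2]=[O:8]`, as the one partner. Its carbon C2 bears no hydrogen and carries two double bonds, one to O8 and one to a nitrogen with a single hydrogen on it. The other partner is formamide, `O=[CH:3][NH2:1]`. Its carbon C3 bears a hydrogen and a doubly bonded oxygen, and its third neighbour is N1, which carries two hydrogens. Hydrogen, nitrogen and oxygen are all that stand on C2 and C3; neither carbon has a carbon neighbour.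

Now the changes. Two bonds form: C2-N1 and C3-O8. The bond N1-C3 breaks. C2-O8 drops to a single bond. The amino group changes carbon, from C3 to C2, and O8 stays on C2 while it takes up C3 as a second neighbour. No hydrogen moves in this step, and the double bond from C2 to the nitrogen of isocyanic acid and the one from C3 to its oxygen stand on both sides of the arrow. At the saddle point, N1, C2, O8 and C3 form a ring of four atoms.

The product is `[H]/N=[C:2](/[O:8][CH:3]=O)[NH2:1]`: C2 now bears the amino group, the doubly bonded nitrogen and O8, and O8 is the bridge to C3, a formyl carbon that has parted with its amino group.

Electronic energies in the gas phase, barriers from the separated molecules; both levels on geometries from B3LYP-D3(BJ)/def2-SVP. From M06-2X/def2-TZVP to ωB97M-V/def2-TZVP this step's barrier goes from 45.1 kcal/mol to 44.0 kcal/mol: by -1.1 kcal/mol. Eight of ten of the 121 steps of its class computed alike show a move between -2.4 kcal/mol and -0.1 kcal/mol, with a median of -1.0 kcal/mol: this step lies inside that span. A next step of this class computed alike: its barrier at M06-2X/def2-TZVP plus the class's median, give or take 1.4 kcal/mol, is what to expect at ωB97M-V/def2-TZVP: it held in eight of ten or more of these steps. For this step the sum is 44.1 kcal/mol and the barrier at ωB97M-V/def2-TZVP 44.0 kcal/mol: 0.1 kcal/mol apart, within the allowance; taken as it is, the barrier at M06-2X/def2-TZVP misses that at ωB97M-V/def2-TZVP by 1.1 kcal/mol; this step is one of the 121 steps counted.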